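The bonds to be made and those to be reduced in order carry their atom labels in the reaction as drawn: `[CH2:4]=[N+:3]=[N-:9].CO[C:5](C)=[CH2:8]>>CO[C@:5]1(C)[CH2:4][N:3]=[N:9][CH2:8]1`. As drawn, from left to right, this step is a 1,3-dipolar cycloaddition of a diazo compound to an alkene.

One partner, `[CH2:4]=[N+:3]=[N-:9]`, is diazomethane, a chain of three heavy atoms. C4 is its carbon end and bears two hydrogens. It is double-bonded to N3, the central nitrogen, which carries the formal positive charge. N3 is double-bonded in turn to N9, the terminal nitrogen, which carries the formal negative charge. The other partner, `[CH2:8]=[C:5](C)OC`, is an alkene. Its double bond joins C5 to C8. C5 is the substituted end of that bond and bears a methoxy group through oxygen and a methyl group; C8 is a methylene end with two hydrogens.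

Two bonds form, each between the two molecules. C4-C5 is a new bond, from the carbon end of the diazo compound to the substituted alkene carbon. N9-C8 is the other new bond, from the terminal nitrogen to the methylene end of the alkene. C4-N3 drops to a single bond. C5-C8 drops to a single bond. The link between N3 and N9 is drawn double in both the reactant and the product, `CO[C:5]1(C)[CH2:4][N:3]=[N:9][CH2:8]1`, and the two formal charges of the reactant are absent from that product. It holds a new ring of five atoms, closed by the two new bonds: C5 now bears the methoxy group, the methyl group and two ring carbons, and the nitrogen pair stands between the two ring methylene groups.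

Gas phase, electronic energies, barriers from the separated molecules; the geometries come from B3LYP-D3(BJ)/def2-SVP. This step's barrier is 25.6 kcal/mol at M06-2X/def2-TZVP and 24.3 kcal/mol at ωB97M-V/def2-TZVP: it moves by -1.3 kcal/mol. That move has a median of -1.5 kcal/mol in its class (633 steps computed alike) and runs from -2.0 kcal/mol to -0.9 kcal/mol in eight of ten: this step lies inside that span. The barrier at M06-2X/def2-TZVP with the class's median added came within 0.6 kcal/mol of the barrier at ωB97M-V/def2-TZVP in eight of ten or more of these steps: allow for as much on a next step of the class. For this step the sum is 24.1 kcal/mol and the barrier at ωB97M-V/def2-TZVP 24.3 kcal/mol: 0.2 kcal/mol apart, within the allowance.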